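`C[C:1](=[CH2:4])[C:5](c1cccc(Cl)c1)=[N+:3]=[N-:2]`

Two neighbouring carbons carry the substituents of this substrate. C5 bears the diazo nitrogens, N3 and then the terminal N2, along with a phenyl ring that has a chlorine atom in its meta position. Its neighbour C1 bears a methyl group and is double-bonded to the methylene carbon C4. The step is drawn as `C[C:1](=[CH2:4])[C:5](c1cccc(Cl)c1)=[N+:3]=[N-:2]>>C[C:1]1=[C:5](c2cccc(Cl)c2)[N:3]=[N:2][CH2:4]1`. The step drawn here, read from left to right, is a 1,5-electrocyclisation of a vinyldiazo compound to a 3H-pyrazole. Read from the two structures, C4-N2 forms and closes a five-membered ring of C1, C5, N3, N2 and C4. C1-C5 rises to a double bond, and C4-C1 and C5-N3 each drop to a single bond.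

The saddle point and the minima on both sides were optimised at B3LYP-D3(BJ)/def2-SVP, and each other level named below is a single point on those geometries. How high is the barrier at each level, what reaction energy does each level give, and how far does each barrier lie from the value at the geometry's own level?

For the numbers that now come, unless something else is named, barriers are counted from the reactant at its lowest located minimum and given in electronic energy, in the gas phase, at B3LYP-D3(BJ)/def2-SVP. The calculation finds a barrier of 23.8 kcal/mol at B3LYP-D3(BJ)/def2-SVP in the gas phase, in electronic energy, above the reactant at its lowest located minimum. A first single point yields a barrier of 22.5 kcal/mol at B3LYP-D3(BJ)/6-31G(d)//B3LYP-D3(BJ)/def2-SVP in the gas phase, in electronic energy, above the reactant at its lowest located minimum. The second gives this step a barrier of 23.8 kcal/mol at PBE0-D3(BJ)/def2-SVP//B3LYP-D3(BJ)/def2-SVP in the gas phase, in electronic energy, above the reactant at its lowest located minimum. The third supplies a barrier of 23.6 kcal/mol at PBE0-D3(BJ)/def2-TZVP//B3LYP-D3(BJ)/def2-SVP in the gas phase, in electronic energy, above the reactant at its lowest located minimum. A fourth assigns the saddle point a barrier of 24.8 kcal/mol at ωB97M-V/def2-TZVP//B3LYP-D3(BJ)/def2-SVP in the gas phase, in electronic energy, above the reactant at its lowest located minimum. The fifth returns a barrier of 26.0 kcal/mol at ωB97X-D/def2-TZVP//B3LYP-D3(BJ)/def2-SVP in the gas phase, in electronic energy, above the reactant at its lowest located minimum.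

Now the reaction energies, which connect the open-chain reactant to the ring. Taken in the same sequence, they start with a reaction energy of -10.8 kcal/mol at B3LYP-D3(BJ)/def2-SVP in the gas phase, in electronic energy, between the reactant and the product, each at its lowest located minimum. The first single point yields a reaction energy of -13.6 kcal/mol at B3LYP-D3(BJ)/6-31G(d)//B3LYP-D3(BJ)/def2-SVP in the gas phase, in electronic energy, between the reactant and the product, each at its lowest located minimum. The second gives a reaction energy of -15.5 kcal/mol at PBE0-D3(BJ)/def2-SVP//B3LYP-D3(BJ)/def2-SVP in the gas phase, in electronic energy, between the reactant and the product, each at its lowest located minimum. The third supplies a reaction energy of -15.4 kcal/mol at PBE0-D3(BJ)/def2-TZVP//B3LYP-D3(BJ)/def2-SVP in the gas phase, in electronic energy, between the reactant and the product, each at its lowest located minimum. The fourth assigns the ring closure a reaction energy of -16.5 kcal/mol at ωB97M-V/def2-TZVP//B3LYP-D3(BJ)/def2-SVP in the gas phase, in electronic energy, between the reactant and the product, each at its lowest located minimum. The fifth returns a reaction energy of -15.3 kcal/mol at ωB97X-D/def2-TZVP//B3LYP-D3(BJ)/def2-SVP in the gas phase, in electronic energy, between the reactant and the product, each at its lowest located minimum.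

That leaves the barriers set beside the value at the geometry's own level, in the same sequence of levels. For the first single point, from B3LYP-D3(BJ)/def2-SVP to B3LYP-D3(BJ)/6-31G(d)//B3LYP-D3(BJ)/def2-SVP the barrier, counted from the reactant at its lowest located minimum, falls by 1.3 kcal/mol; both barriers are in electronic energy in the gas phase. For the second, from B3LYP-D3(BJ)/def2-SVP to PBE0-D3(BJ)/def2-SVP//B3LYP-D3(BJ)/def2-SVP the barrier, counted from the reactant at its lowest located minimum, moves by 0.0 kcal/mol: the two values count as about the same; both barriers are in electronic energy in the gas phase. For the third, from B3LYP-D3(BJ)/def2-SVP to PBE0-D3(BJ)/def2-TZVP//B3LYP-D3(BJ)/def2-SVP the barrier, counted from the reactant at its lowest located minimum, moves by 0.2 kcal/mol: the two values count as about the same; both barriers are in electronic energy in the gas phase. For the single point named last, from B3LYP-D3(BJ)/def2-SVP to ωB97X-D/def2-TZVP//B3LYP-D3(BJ)/def2-SVP the barrier, counted from the reactant at its lowest located minimum, rises by 2.2 kcal/mol; both barriers are in electronic energy in the gas phase.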